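Student: How high is the barrier when `NC(=O)COC=O` falls apart into three molecules in one step, and what does the transition state look like?

Tutor: Let us begin where a forecaster began who saw only the structures. The forecaster pictured a fragmentation in which several bonds reorganise at once around a ring of five atoms. To see that ring, read the labelled reaction: `O=[CH:8][O:5][CH2:6][C:1](=[O:9])[NH2:4]>>[O+:9]#[C-:1].[O:5]=[CH2:6].O=[CH:8][NH2:4]`. The ring runs through N4, C1, C6, O5 and C8. Four bonds are at stake. N4-C8 forms. N4-C1 breaks, O5-C8 breaks, and C1-C6 breaks. What is left of C1 keeps O9 and leaves as `[C-]#[O+]`, C6 keeps O5 and leaves as `C=O`, and C8 carries the migrating nitrogen away in `NC=O`.

Now the reasoning behind the guesses. The forecaster reasoned that the lone pair of the amide nitrogen is shared with the neighbouring carbonyl group, so that the nitrogen should be a poor nucleophile. It reasoned that this nitrogen would have to be pulled out of conjugation before it could attack the formyl carbon. The forecaster thought that the attack would also demand pyramidalising that carbon and weakening the ester linkage beside it. To the forecaster, the carbon-carbon bond had no special weakness, and its cleavage was expected to pay off only once the carbon monoxide had almost taken shape. From these costs the forecaster expected a high barrier of the kind it associated with thermal fragmentations of strong single bonds. The forecaster argued that the rewarding parts, the relaxed amide product and the expelled carbon monoxide, would appear only when the bulk of the reorganisation was done. It therefore expected a late transition state, with the old bond of the nitrogen already stretched and the new one close to bonding distance.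

Then the calculation. For the geometry of the saddle point it gives 1.45 Å for N4-C8 and 1.64 Å for C1-C6 and 2.23 Å for O5-C8 and 2.00 Å for N4-C1 at the transition state. For scale, the starting molecule has N4-C1 measuring 1.36 Å at the reactant end of the path, and the new bond ends with N4-C8 measuring 1.36 Å at the product end of the path.

How far has each bond changed? A word on definitions: bond orders are Wiberg bond orders in the IAO basis and charges are IAO charges, at B3LYP-D3(BJ)/def2-SVP. By this count, N4-C8 has covered 78% of the way to its product bond order at the transition state, and N4-C1 has covered 70% of the way to its product bond order. For the ester linkage, O5-C8 has covered 86% of the way to its product bond order. The carbon-carbon bond stands apart: C1-C6 has covered 15% of the way to its product bond order. As for the sequence, along the path C1-C6 lags behind N4-C1, and the path has a single stage. Over the whole set, the four forming and breaking bonds have made 62% of their change in bond order on average at the transition state.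

Your question about the height needs a convention: barriers are counted from the minimum at the reactant end of the path; unless something else is named they are given in electronic energy, in the gas phase, at ωB97M-V/def2-TZVP//B3LYP-D3(BJ)/def2-SVP. The calculation gives a 71.1 kcal/mol barrier in electronic energy above the minimum at the reactant end of the path at ωB97M-V/def2-TZVP//B3LYP-D3(BJ)/def2-SVP in the gas phase. For the whole step it gives a reaction energy of 30.3 kcal/mol in electronic energy between the minima at the two ends of the path at ωB97M-V/def2-TZVP//B3LYP-D3(BJ)/def2-SVP in the gas phase.

That leaves the guesses, one by one. On the energy, the blind forecast of 62.0 kcal/mol for the barrier in electronic energy above the minimum at the reactant end of the path at ωB97M-V/def2-TZVP//B3LYP-D3(BJ)/def2-SVP in the gas phase came out 9.1 kcal/mol too low. On the place of the saddle point along the path, the blind forecast that the transition state would be late holds: the saddle point is late. On the new bond to nitrogen, the blind forecast of 1.75 Å for N4-C8 at the transition state came out 0.30 Å too long. On the old bond to nitrogen, the forecast of 1.95 Å for N4-C1 came out 0.05 Å too short, which counts as a hit.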